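`C[Si:8](C)(C)[C:6](c1cccc(C(F)(F)F)c1)=[O:2]`

Let us begin with the bonds that have to be made and broken, Si8-O2 and Si8-C6, and you will find both in this reaction: `C[Si:8](C)(C)[C:6](c1cccc(C(F)(F)F)c1)=[O:2]>>C[Si:8](C)(C)[O:2][C:6]c1cccc(C(F)(F)F)c1`. The step drawn here, read from left to right, is a 1,2-shift of silicon from carbon to oxygen in an acylsilane.

What do you have on the left? C6 is a carbonyl carbon, joined by a double bond to O2, and it has two further partners: Si8 and a carbon of a benzene ring. What sits on silicon? Three methyl groups, and Si8-C6 is its fourth bond. Where is the substituent on the ring? The trifluoromethyl group stands meta to the ring carbon that carries C6.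

Now look at the right-hand side. What is this molecule? It is a carbene with a silyloxy group and an aryl group on the carbene carbon. O2 now bridges two atoms, Si8 and C6. C6 has two partners as drawn, O2 and the ring carbon, and it carries no hydrogen. No formal charge is drawn on any atom of either molecule.

Which bond is new, then? Si8-O2 forms, and it gives silicon its fourth bond on this side. Which one is gone? Si8-C6 breaks, as silicon passes from C6 to O2. And what becomes of the link between the two atoms of the carbonyl group? C6-O2 drops to a single bond, and it remains the one bond that joins O2 to C6.

Both levels are run on one set of geometries, from B3LYP-D3(BJ)/def2-SVP; the energies are electronic, in the gas phase; a reaction energy is the difference between the reactant and the product, each at its lowest located minimum. From M06-2X/def2-TZVP to ωB97M-V/def2-TZVP this step's reaction energy goes from 21.3 kcal/mol to 21.9 kcal/mol: a shift of +0.6 kcal/mol. In this class, with 105 steps counted, shifts run from +0.3 kcal/mol to +0.8 kcal/mol in eight cases of ten, with a median of +0.6 kcal/mol; this step, one of those counted, lies inside that span. With a further step of this class in hand, its reaction energy at M06-2X/def2-TZVP plus 0.6 kcal/mol stands for the one at ωB97M-V/def2-TZVP, give or take 0.3 kcal/mol, as far as that span reaches from the median; that margin is on the change of level alone. Worked on this step, 21.3 kcal/mol plus 0.6 kcal/mol makes 21.9 kcal/mol: the value at ωB97M-V/def2-TZVP, to the tenth.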